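On one side stands `C[C:3](C)=[C:1]=O`: C3 carries two methyl groups and is double-bonded to C1, and C1 holds the carbonyl oxygen. On the other side stands `BrC=[C:9]=[O:4]`: O4 is double-bonded to C9, and C9 is double-bonded to a carbon that bears the bromine and one hydrogen. The methyl groups stand directly on C3. The bromine stands on the carbon next to C9. C1 and C9 are each the middle atom of a pair of double bonds, and neither carries a group of its own.

The product `C[C:3]1(C)[C:1](=O)[O:4]/[C:9]1=C\Br` holds a four-membered ring. Going round it, the ring atoms are C3, C1, O4 and C9. C3-C9 forms between the two carbons, and C1-O4 forms between a carbon of one partner and the oxygen of the other. C3-C1 drops to a single bond, and C9-O4 drops to a single bond. Outside the ring, C1 keeps its carbonyl oxygen, C3 keeps both methyl groups, and C9 stays double-bonded to the carbon that bears the bromine.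

As drawn, from left to right, this step is a [2+2] cycloaddition of two ketenes to a 4-alkylidene beta-lactone (the diketene type).

The drawing gives the two ends and leaves the course between them open. How many stages does the path have? Where does its transition state lie, and how high is it? And do the two new bonds change together, or one after the other?

Two conventions are needed to follow the path. What follows is electronic energy at B3LYP-D3(BJ)/def2-SVP in the gas phase wherever nothing else is named, with each barrier counted from the complex of the two partners. Charges are IAO charges and bond orders are Wiberg bond orders in the IAO basis.

How many stages, then? The path has a single stage.

The atoms to watch along that path are the two pairs that the product joins, C3 with C9 and C1 with O4. The thing to read at each point is the gap within each pair and the bond order across it. Take a point on the way up. 26% into the stretch of the path in which the bonds change, the electronic energy at B3LYP-D3(BJ)/def2-SVP in the gas phase stands at 11.3 kcal/mol above the complex of the two partners; C3-C9 is 2.02 Å long (bond order 0.33), C1-O4 is 2.71 Å long (0.05).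

How high does the path go, and where is its top? The climb comes out as a barrier of 14.6 kcal/mol in electronic energy above the complex of the two partners at B3LYP-D3(BJ)/def2-SVP in the gas phase. Beside it stands a barrier of 13.6 kcal/mol in electronic energy above the complex of the two partners at ωB97M-V/def2-TZVP//B3LYP-D3(BJ)/def2-SVP in the gas phase. The transition state comes at 46% of the stretch of the path in which the bonds change, and judged by how far the bond changes have come, the transition state is central.

Now the two new bonds. One links carbon to carbon, the other links carbon to oxygen, and both belong to the same ring. Do they change together, or one after the other? Along the path C3-C9 changes before C1-O4. Where in the stretch does each change fall? C3-C9 reaches half of its change at 34% of the stretch of the path in which the bonds change, and C1-O4 reaches half of its change at 73% of that stretch. And which of the two has come further at the top of the path? C3-C9 is further along than C1-O4 at the transition state.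

Past the transition state, the same two pairs of atoms are the ones to look at once more. 76% into the stretch of the path in which the bonds change, the electronic energy at B3LYP-D3(BJ)/def2-SVP in the gas phase stands at 2.0 kcal/mol above the complex of the two partners; C3-C9 is 1.54 Å long (bond order 0.89), C1-O4 is 1.84 Å long (0.54). The point at 76% of that stretch is not the path's end: its energy stands 33.1 kcal/mol above the minimum at the product end of the path. The calculation gives a reaction energy of -31.1 kcal/mol in electronic energy between the minima at the two ends of the path at B3LYP-D3(BJ)/def2-SVP in the gas phase.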